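`Clc1ccccc1[N:5]=[N+:7]=[N-:8].C[C:9](C)=[CH:2]CC#N`

We have two bonds to make on this board, N5-C2 and N8-C9, in the reaction `Clc1ccccc1[N:5]=[N+:7]=[N-:8].C[C:9](C)=[CH:2]CC#N>>C[C:9]1(C)[N:8]=[N:7][N:5](c2ccccc2Cl)[C@@H:2]1CC#N`. As drawn, from left to right, this step is a 1,3-dipolar cycloaddition of an azide to an alkene. Let us read the drawing slowly. N5 is the azide nitrogen that carries the chlorophenyl ring, N7 is the central nitrogen with the formal positive charge, and N8 is the end nitrogen with the formal negative charge. On the other molecule, C9 carries the two methyl groups, and C2 carries one hydrogen and the methylene group that leads on to the cyano group. As drawn, C2-C9 drops to a single bond and N5-N7 drops to a single bond. On the product side, N5, N7, N8, C9 and C2 make up a five-membered ring, with the chlorophenyl ring still on N5 and the two methyl groups still on C9.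

What do we want to know? How high does the saddle point lie above the two separated molecules? How far below them does the product lie? And how much do those two answers differ from level to level?

The saddle point and the minima on both sides come from an optimisation at B3LYP-D3(BJ)/def2-SVP, and at that saddle point the reacting atoms form a ring of five atoms. Every other level we write up today is a single point on those geometries. As the convention for this board, energies are given in electronic energy at B3LYP-D3(BJ)/def2-SVP in the gas phase and a barrier is counted from the separated molecules, unless something else is named.

We begin with the geometry's own level. The calculation gives a barrier of 12.5 kcal/mol in electronic energy above the separated molecules at B3LYP-D3(BJ)/def2-SVP in the gas phase. For the step as a whole, we write down a -30.8 kcal/mol reaction energy in electronic energy between the separate, relaxed molecules of the two sides at B3LYP-D3(BJ)/def2-SVP in the gas phase.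

In the next column we strike out the dispersion term and keep the basis set. Here the saddle point comes with a barrier of 24.8 kcal/mol in electronic energy above the separated molecules at B3LYP/def2-SVP//B3LYP-D3(BJ)/def2-SVP in the gas phase. The step as a whole carries a -18.7 kcal/mol reaction energy in electronic energy between the separate, relaxed molecules of the two sides at B3LYP/def2-SVP//B3LYP-D3(BJ)/def2-SVP in the gas phase. At B3LYP-D3(BJ)/def2-SVP, in electronic energy, the D3(BJ) dispersion term lowers the barrier, counted from the separated molecules, by 12.3 kcal/mol.

The next column brings the dispersion term back and changes the basis set. Now the saddle point comes with a barrier of 11.3 kcal/mol in electronic energy above the separated molecules at B3LYP-D3(BJ)/6-31G(d)//B3LYP-D3(BJ)/def2-SVP in the gas phase. For the step as a whole, the entry is a -32.4 kcal/mol reaction energy in electronic energy between the separate, relaxed molecules of the two sides at B3LYP-D3(BJ)/6-31G(d)//B3LYP-D3(BJ)/def2-SVP in the gas phase. In electronic energy in the gas phase, the change from B3LYP-D3(BJ)/def2-SVP to B3LYP-D3(BJ)/6-31G(d)//B3LYP-D3(BJ)/def2-SVP lowers the barrier, counted from the separated molecules, by 1.2 kcal/mol.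

The last column changes both the functional and the basis set. On the same geometries, the saddle point now comes with a barrier of 22.1 kcal/mol in electronic energy above the separated molecules at ωB97X-D/def2-TZVP//B3LYP-D3(BJ)/def2-SVP in the gas phase. The step as a whole carries a -31.4 kcal/mol reaction energy in electronic energy between the separate, relaxed molecules of the two sides at ωB97X-D/def2-TZVP//B3LYP-D3(BJ)/def2-SVP in the gas phase. In electronic energy in the gas phase, the change from B3LYP-D3(BJ)/def2-SVP to ωB97X-D/def2-TZVP//B3LYP-D3(BJ)/def2-SVP raises the barrier, counted from the separated molecules, by 9.6 kcal/mol.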